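The first thought on seeing the drawing goes to the sulfur atom, which carries a phenyl group, an allyl chain and a nitrogen bearing a methylsulfonyl group: `CS(=O)(=O)[N:6]=[S@@:1](c1ccccc1)[CH2:7][CH:4]=[CH2:2]>>CS(=O)(=O)[N:6]([CH2:2][CH:4]=[CH2:7])[S:1]c1ccccc1`. As drawn, from left to right, this step is a [2,3] rearrangement of an allyl sulfilimine to an N-allyl sulfenamide. Reading the two sides, C2-N6 forms and C7-S1 breaks. S1-N6 and C2-C4 each drop to a single bond and C4-C7 rises to a double bond. Sulfur and nitrogen stay bonded to each other on both sides of the arrow, and on the right the allyl chain is attached by its other end.

The forecaster reasoned that the sulfilimine on the left was ylide-like and high in energy, with a weak sulfur-carbon bond. It expected the neutral sulfenamide on the right to lie clearly below that. The forecaster concluded that the step should release energy. It reasoned that such a step should have an early, reactant-like transition state. The sulfonyl group was thought to make the nitrogen a weaker nucleophile, and that should push the barrier up somewhat. The weakness of the sulfur-carbon bond should hold that push in check. For the geometry, the forecaster expected the bond to sulfur to be stretched well beyond a normal single bond. It expected the bond to nitrogen to be still long at that point.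

Now the computed path. The path has a single stage, and the saddle point on it carries a single imaginary frequency of 205i cm-1. In the motion across the barrier, C2-N6 makes up 53% of the stretching of the two forming and breaking bonds in the imaginary mode, and C7-S1 makes up 47% of the stretching of the two forming and breaking bonds in the imaginary mode.

The height of that saddle point is the next question for anyone planning to use this step. Energies are given in electronic energy at ωB97M-V/def2-TZVP//B3LYP-D3(BJ)/def2-SVP in the gas phase and a barrier is counted from the reactant at its lowest located minimum, unless something else is named. The climb from the starting material comes out as a barrier of 16.6 kcal/mol in electronic energy above the reactant at its lowest located minimum at ωB97M-V/def2-TZVP//B3LYP-D3(BJ)/def2-SVP in the gas phase. The blind forecast of 21.0 kcal/mol for the barrier in electronic energy above the reactant at its lowest located minimum at ωB97M-V/def2-TZVP//B3LYP-D3(BJ)/def2-SVP in the gas phase turned out 4.4 kcal/mol too high. The step as a whole carries a -19.4 kcal/mol reaction energy in electronic energy between the reactant and the product, each at its lowest located minimum at ωB97M-V/def2-TZVP//B3LYP-D3(BJ)/def2-SVP in the gas phase.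

Next come the two bonds that matter most to a chemist drawing arrows. For the bond to sulfur, the path has a C7-S1 distance of 1.90 Å at the reactant end of the path and a C7-S1 distance of 2.36 Å at the transition state. The forecast of 2.40 Å for C7-S1 turned out 0.04 Å too long, which counts as a hit. The bond to nitrogen is the other length to check, with a C2-N6 distance of 1.48 Å at the product end of the path and a C2-N6 distance of 2.44 Å at the transition state. The forecast of 2.15 Å for C2-N6 turned out 0.29 Å too short.

Distances alone leave open how much bonding remains at the saddle point. By bond order is meant the Wiberg bond order in the IAO basis, by charge the IAO charge, at B3LYP-D3(BJ)/def2-SVP. The two bonds in play there have a bond order of 0.41 for C7-S1 at the transition state and a bond order of 0.21 for C2-N6. Inside the allyl chain, the optimised structure has a bond order of 1.37 for C4-C7 and a bond order of 1.60 for C2-C4. The charges on the two heteroatoms are worth a look as well. Sulfur appears as S1 with a charge of 0.88 e at the reactant end of the path and S1 with a charge of 0.62 e at the transition state. Nitrogen appears as N6 with a charge of -1.00 e at the reactant end of the path and N6 with a charge of -0.86 e at the transition state.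

How far has each bond come? C7-S1 has made 49% of its change in bond order, and C2-N6 has made 21% of its change in bond order. On average the two forming and breaking bonds stand at 35% of their change in bond order. As for the look of the saddle point, the blind forecast that the transition state would be early holds: the transition state is early.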